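The propyl member: `CCC[C:7](=[CH2:6])[CH2:4][S@@:5](C)=[O:9]>>CCC[C:7]([CH2:6][O:9][S:5]C)=[CH2:4]`. The (methoxycarbonyl)methyl member: `COC(=O)C[C:7](=[CH2:6])[CH2:4][S@@:5](C)=[O:9]>>COC(=O)C[C:7]([CH2:6][O:9][S:5]C)=[CH2:4]`. As drawn, from left to right, either reaction is a [2,3]-sigmatropic rearrangement of an allylic sulfoxide or selenoxide (the Mislow-Evans type).

Both reactions share one reacting frame. In each reactant, the methylene carbon C4 links the sulfur atom S5 to the alkene carbon C7, and C7 carries the terminal methylene carbon C6 through a double bond. S5 bears a methyl group and the oxygen atom O9. The bond changes are the same in both members: C6-O9 forms and C4-S5 breaks. In the same step, C7-C4 rises to a double bond, C6-C7 drops to a single bond and S5-O9 drops to a single bond. At the transition state, C4, S5, O9, C6 and C7 form a ring of five atoms.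

The one group that is changed stands on C7, an atom of that ring. The propyl member has a propyl group there. The (methoxycarbonyl)methyl member has a methylene group joined to a methyl ester, with the carbonyl carbon two bonds from C7. In neither member is a bond to this group formed or broken. Each product is a sulfenate ester: O9 is bonded to C6 and S5, S5 keeps its methyl group, and C4 is the terminal methylene carbon of the new double bond to C7.

Each structure is optimised at B3LYP-D3(BJ)/def2-SVP, and the harmonic frequencies are computed on it at the same level; all barriers here come from one level, B3LYP-D3(BJ)/def2-SVP, in the gas phase; the two barriers have the same kind of zero: the reactant at its lowest located minimum; no lower barrier is named where the two lie within 1.0 kcal/mol; a free energy here means 298.15 K and an ideal gas at 1 atm for every molecule. In electronic energy the barrier is 13.9 kcal/mol for the propyl member and 15.8 kcal/mol for the (methoxycarbonyl)methyl member; between the two lies a gap of 1.9 kcal/mol, the propyl member being the lower. The propyl member's barrier stands at 13.8 kcal/mol and the (methoxycarbonyl)methyl member's at 16.2 kcal/mol in free energy: the propyl member has the lower barrier, by 2.4 kcal/mol. With the change of the kind of energy the propyl member's barrier moves by -0.1 kcal/mol and the (methoxycarbonyl)methyl member's by +0.4 kcal/mol; the gap between the two, counted as the (methoxycarbonyl)methyl member's barrier less the propyl member's, changes from +1.9 kcal/mol to +2.4 kcal/mol, by 0.5 kcal/mol. Taking the counted pairs of the class together, 156 pairs of 125 reactions, 0.3 kcal/mol is the median size of a barrier's move and 0.4 kcal/mol that of a gap's; eight of ten gaps move by 0.9 kcal/mol or less; counted over the 86 pairs whose gap is called in electronic energy: the same order in free energy in 76, the other order in none, too close to call in 10; this pair is among those counted. Should a further pair of this class come up, carry the gap over from electronic energy to free energy unchanged and allow 0.9 kcal/mol, which covers eight cases of ten; a barrier's own median move, 0.3 kcal/mol, does not exceed a gap's 0.4 kcal/mol; what is counted is what the change of the kind of energy does to a pair's gap, not the error of the harmonic treatment. Worked on this pair: a move of 0.5 kcal/mol, within the allowance of 0.9 kcal/mol; the propyl member has the lower barrier in electronic energy and in free energy alike: the order holds.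

How often such an estimate holds was counted on some computed cases of the class; for further cases it may hold less often.

Outside that comparison, on the same geometries, the more reliable ωB97M-V/def2-TZVP gives electronic barriers of 28.4 kcal/mol for the propyl member and 29.9 kcal/mol for the (methoxycarbonyl)methyl member.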